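Which groups sit on or next to the reacting atoms of `CC(=O)c1ccc([C:3]2=[CH:5][C@H:2]3O[C@@H:9]2[CH:8]=[CH:6]3)cc1>>CC(=O)c1ccc(-[c:3]2[cH:5][cH:2]o[cH:9]2)cc1.[CH:6]#[CH:8]`?

The step drawn here, read from left to right, is a retro-Diels-Alder loss of an alkyne from a 7-oxanorbornadiene to a furan.

What does the reactant carry? C3 bears a para-acetylphenyl group: a benzene ring with an acetyl group opposite the point of attachment. C5, C2, C9, C8 and C6 each bear one hydrogen, and no other substituent stands on the bicycle. The ring oxygen bridges C2 and C9, so these two carbons are the bridgeheads. Each bridgehead bears that oxygen, one hydrogen and two ring carbons.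

What links the bridgeheads? One carbon bridge runs from C2 through C5 and C3 to C9, with the double bond between C5 and C3. The aryl group therefore stands on the alkene carbon bonded to C9, and C5 is the alkene carbon bonded to C2. The other carbon bridge runs from C2 through C6 and C8 to C9, with the double bond between C8 and C6, and it carries hydrogens alone.

Which bonds break? C2-C6 and C9-C8 break, one at each bridgehead, and no bond forms between atoms that were apart. Both carbon-oxygen bonds stay in place.

What do the freed atoms become? C8-C6 rises to a triple bond, and these two carbons leave as acetylene, `C#C`, each with its hydrogen. With the furan written in alternating bonds, C2-C5 rises to a double bond, C3-C9 rises to a double bond, and C5-C3 drops to a single bond.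

The other product, `CC(=O)c1ccc(-c2ccoc2)cc1`, is a new five-membered furan ring that bears the para-acetylphenyl group.

Electronic energies in the gas phase, barriers from the reactant at its lowest located minimum; both levels on geometries from B3LYP-D3(BJ)/def2-SVP.

This step's barrier is 36.9 kcal/mol at B3LYP-D3(BJ)/def2-SVP and 35.2 kcal/mol at B3LYP-D3(BJ)/def2-TZVP: it moves by -1.7 kcal/mol. For that change the class's median is -1.6 kcal/mol over 153 steps computed alike; eight of ten lie between -2.4 kcal/mol and -1.2 kcal/mol; this step lies inside that span. The barrier at B3LYP-D3(BJ)/def2-SVP with the class's median added came within 0.8 kcal/mol of the barrier at B3LYP-D3(BJ)/def2-TZVP in eight of ten or more of these steps: allow for as much on a next step of the class. Held against this step: the sum, 35.3 kcal/mol, lies 0.1 kcal/mol from the barrier at B3LYP-D3(BJ)/def2-TZVP, 35.2 kcal/mol: inside the allowance.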